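I start with the step as drawn: `C[C@@H:5]1[CH:3]=[C:1](C(=O)C(F)(F)F)[CH2:6][S:9]1(=O)=O>>C/[CH:5]=[CH:3]\[C:1](C(=O)C(F)(F)F)=[CH2:6].O=[S:9]=O`. The forecaster pictured one concerted event in which both carbon-sulfur bonds would stretch. I read the drawing for myself. The reactant is a five-membered ring holding one sulfur atom. That sulfur carries two oxygens. I walk round the ring by label. S9 is bonded to C5 and to C6. C5 carries a methyl group and is joined to C3. C3 is double-bonded to C1. C1 carries the trifluoroacetyl group and is joined to C6, a bare methylene. As drawn, from left to right, this step is a cheletropic loss of sulfur dioxide from a 3-sulfolene to a diene. Two bonds break, C5-S9 and C6-S9. C5-C3 rises to a double bond. C1-C6 rises to a double bond. C3-C1 drops to a single bond. What leaves is `O=S=O`, and what stays is the diene `C=C(/C=C\C)C(=O)C(F)(F)F`.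

I go back to the forecaster. The forecaster reasoned that the methyl group on C5 would stabilise radical-like character at that carbon. It expected C5-S9 to be the more stretched of the two, with C6-S9 lagging. Both bonds were expected to sit beyond normal bonding and short of full separation. The forecaster reasoned that a strong carbon-sulfur framework would have to break before the diene and sulfur dioxide paid back any stabilisation. It thought the trifluoroacetyl group would take a little off the barrier by lowering the energy of the forming diene. It thought the methyl group would help too by weakening its bond to sulfur. The forecaster guessed a number for the barrier and a length for each sulfur bond. It concluded that the transition state would be central, with each bond partway to breaking.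

Now I open the calculation. I begin with the path. The path has a single stage.

I take the sulfur bonds one at a time. The optimised structures have C5-S9 at 1.86 Å at the reactant end of the path and C5-S9 at 2.48 Å at the transition state. The forecast of 2.55 Å for C5-S9 came out 0.07 Å too long, which counts as a hit. The other sulfur bond has C6-S9 at 1.83 Å at the reactant end of the path and C6-S9 at 2.29 Å at the transition state. The forecast of 2.30 Å for C6-S9 came out 0.01 Å too long, which counts as a hit. I set the two distances side by side. C6-S9 at the transition state, 2.29 Å, is shorter than C5-S9, 2.48 Å.

I move from distances to bonding. Charges are IAO charges and bond orders are Wiberg bond orders in the IAO basis, at B3LYP-D3(BJ)/def2-SVP. The breaking pair shows C5-S9 with a bond order of 0.25 at the transition state and C6-S9 with a bond order of 0.36. The carbon chain shows C5-C3 with a bond order of 1.43, C1-C6 with a bond order of 1.34 and C3-C1 with a bond order of 1.39. I read the progress of each sulfur bond. C5-S9 has covered 69% of the way to its product bond order, and C6-S9 has covered 53% of the way to its product bond order. On average the two breaking bonds stand at 61% of their change in bond order. The pair comes with a synchronicity of 0.87 at the transition state. The blind forecast that the transition state would be central does not hold: the saddle point is late.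

I look at the charges next. Sulfur carries a charge of 1.90 e on S9 at the reactant end of the path and a charge of 1.49 e on S9 at the transition state. The carbon with the methyl group has a charge of -0.28 e on C5 at the reactant end of the path and a charge of -0.14 e on C5 at the transition state. The methylene end has a charge of -0.44 e on C6 at the reactant end of the path and a charge of -0.30 e on C6 at the transition state.

Last comes the energy. What follows is electronic energy at ωB97M-V/def2-TZVP on geometries from B3LYP-D3(BJ)/def2-SVP in the gas phase wherever nothing else is named, with each barrier counted from the minimum at the reactant end of the path. I note a 15.6 kcal/mol reaction energy in electronic energy between the minima at the two ends of the path at ωB97M-V/def2-TZVP//B3LYP-D3(BJ)/def2-SVP in the gas phase for the whole step. For the climb itself, the calculation gives a barrier in electronic energy above the minimum at the reactant end of the path at ωB97M-V/def2-TZVP//B3LYP-D3(BJ)/def2-SVP in the gas phase that comes to 38.5 kcal/mol. The blind forecast of 34.0 kcal/mol for the barrier in electronic energy above the minimum at the reactant end of the path at ωB97M-V/def2-TZVP//B3LYP-D3(BJ)/def2-SVP in the gas phase came out 4.5 kcal/mol too low.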